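I start with what is drawn. Each reactant is a four-membered ketone: `O=[C:7]1[CH2:3][CH2:1][C@@H:4]1F` in one member, `O=[C:7]1[CH2:3][CH2:1][C@@H:4]1c1ncco1` in the other. C7 carries the carbonyl oxygen. C3 and C1 are plain methylene carbons. C4 carries the group that varies, fluoro in one member and oxazol-2-yl in the other. I write out the fluoro case with its labels: `O=[C:7]1[CH2:3][CH2:1][C@@H:4]1F>>O=[C:7]=[CH2:3].F[CH:4]=[CH2:1]`. C3-C1 breaks. C4-C7 breaks. C3-C7 and C1-C4 each rise to a double bond. So the ring falls apart into ketene and a substituted alkene, and the changed group sits directly on a reacting atom.

I have no number yet, so I hear the forecaster out. The forecaster reasoned that whatever develops at C4 would be modulated directly by this group. It reasoned that a group spreading electron deficiency at C4 should ease the opening. The forecaster expected the oxazol-2-yl ring to spread radical and cationic character over its pi system. It thought that this conjugation would persist into the product. The fluoro group was thought to offer only weak donation from its lone pairs along with strong sigma withdrawal. The forecaster argued that fluorine would be less comfortable on a trigonal alkene carbon than on a saturated one. The forecaster concluded that the oxazol-2-yl member should open more easily, and it guessed a size for the margin.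

What follows is electronic energy at ωB97M-V/def2-TZVP on geometries from B3LYP-D3(BJ)/def2-SVP in the gas phase wherever nothing else is named, with each barrier counted from the reactant at its lowest located minimum. The blind forecast that the oxazol-2-yl member would have the lower barrier holds: the barrier in electronic energy above the reactant at its lowest located minimum at ωB97M-V/def2-TZVP//B3LYP-D3(BJ)/def2-SVP in the gas phase for the fluoro member, 57.0 kcal/mol, is higher than that for the oxazol-2-yl member, 53.6 kcal/mol. As for the size, the blind forecast of 4.0 kcal/mol for the gap by which the oxazol-2-yl member would lie below the other, both barriers taken in electronic energy above the reactant at its lowest located minimum at ωB97M-V/def2-TZVP//B3LYP-D3(BJ)/def2-SVP in the gas phase, came out 0.6 kcal/mol too large, which counts as a hit. In the calculation, the barrier in electronic energy above the reactant at its lowest located minimum at ωB97M-V/def2-TZVP//B3LYP-D3(BJ)/def2-SVP in the gas phase of the oxazol-2-yl member lies 3.4 kcal/mol below that of the fluoro member.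

Now I open the transition states and go one bond at a time. The bond orders are of Wiberg's kind, in the IAO basis, at B3LYP-D3(BJ)/def2-SVP. The group sits on C4. The bond to ask about next is C4-C7. The share of its change in bond order that C4-C7 has made at the transition state of the oxazol-2-yl member, 48%, is larger than that at the transition state of the fluoro member, 36%. I move on to the other breaking bond, C3-C1. The share of its change in bond order that C3-C1 has made at the transition state of the fluoro member, 65%, and that at the transition state of the oxazol-2-yl member, 63%, are about the same. I stay with the fluoro member for a moment and set its two bonds side by side. At the transition state of the fluoro member, C3-C1 is further along than C4-C7.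

I take both bonds at once now. The calculation has it that the two breaking bonds have made 50% of their change in bond order on average at the transition state of the fluoro member, and the two breaking bonds have made 55% of their change in bond order on average at the transition state of the oxazol-2-yl member. How evenly do the two bonds change? The synchronicity at the transition state of the oxazol-2-yl member, 0.87, is larger than that at the transition state of the fluoro member, 0.71. Where on the path does the saddle point stand? The transition state is central in both members.

I still need the end of the step. The fluoro member comes to a reaction energy of 23.3 kcal/mol in electronic energy between the separate, relaxed molecules of the two sides at ωB97M-V/def2-TZVP//B3LYP-D3(BJ)/def2-SVP in the gas phase for the fluoro member. The oxazol-2-yl member comes to a reaction energy of 24.3 kcal/mol in electronic energy between the separate, relaxed molecules of the two sides at ωB97M-V/def2-TZVP//B3LYP-D3(BJ)/def2-SVP in the gas phase for the oxazol-2-yl member.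

Does the progress of C4-C7 go along with the barrier here?

In this pair the lower barrier in electronic energy above the reactant at its lowest located minimum at ωB97M-V/def2-TZVP//B3LYP-D3(BJ)/def2-SVP in the gas phase goes with the larger share of its change in bond order that C4-C7 has made at the transition state.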